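`C/[C:7](=[CH:8]/[C:5](C(F)(F)F)=[O:9])[O:3][C:6](=O)C1CC1`

Let us begin with what stays the same in both reactions. You have a chain of three carbons, C7, C8 and C5. C7 bears a methyl group and O3, C5 bears a trifluoromethyl group and O9, and C7 and C8 are joined by a double bond in the reactant. O3 carries an acyl group, with C6 as its carbonyl carbon. What happens? The acyl group moves from O3 to O9: O3-C6 breaks and O9-C6 forms in the same step. Along the chain, C7-O3 rises to a double bond, C5-C8 rises to a double bond, C8-C7 drops to a single bond and O9-C5 drops to a single bond.

What differs? One group, the one on C6: cyclopropyl in `C/[C:7](=[CH:8]/[C:5](=[O:9])C(F)(F)F)[O:3][C:6](=O)C1CC1` and tert-butyl in `C/[C:7](=[CH:8]/[C:5](=[O:9])C(F)(F)F)[O:3][C:6](=O)C(C)(C)C`. Where does it sit relative to the reacting atoms? Directly on C6, an atom that loses one bond and gains another. Two questions are open for you now. Does the barrier respond to this change, and in which direction? And what do the two transition states look like, bond by bond?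

A word on the energies: what follows is electronic energy at ωB97M-V/def2-TZVP on geometries from B3LYP-D3(BJ)/def2-SVP in the gas phase wherever nothing else is named, with each barrier counted from the reactant at its lowest located minimum. Now put the two groups side by side, and going from the tert-butyl member to the cyclopropyl member raises the barrier in electronic energy above the reactant at its lowest located minimum at ωB97M-V/def2-TZVP//B3LYP-D3(BJ)/def2-SVP in the gas phase by 2.3 kcal/mol, from 14.6 kcal/mol to 16.9 kcal/mol.

Turn to the transition states. How will you judge how far a bond has come? For that you need a convention: bond orders are Wiberg bond orders in the IAO basis and charges are IAO charges, at B3LYP-D3(BJ)/def2-SVP. Where on the path does each saddle point stand? The transition state is central in both members.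

Take O3-C6, the breaking bond, whose carbon bears the varied group. Then take O9-C6, the forming bond at that same carbon. How far have these bonds come in each member, how evenly do they change, and what charge sits on O3, O9 and C6? The two members are about the same in the mean share of their change in bond order that the two forming and breaking bonds have made, the charge on O9, the charge on O3, the charge on C6 and the synchronicity, all at the transition state. Within the tert-butyl member, which of the two bonds has come further? At the transition state of the tert-butyl member, O3-C6 is further along than O9-C6.

Where does the step end? In each product C6 stands on O9, and C7 carries O3 as a carbonyl oxygen. The reaction energy in electronic energy between the separate, relaxed molecules of the two sides at ωB97M-V/def2-TZVP//B3LYP-D3(BJ)/def2-SVP in the gas phase for the tert-butyl member, -0.4 kcal/mol, and that for the cyclopropyl member, 0.0 kcal/mol, are about the same.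

And the two barriers at the level used for the geometries? The barrier in electronic energy above the reactant at its lowest located minimum at B3LYP-D3(BJ)/def2-SVP in the gas phase for the cyclopropyl member, 14.8 kcal/mol, is higher than that for the tert-butyl member, 12.2 kcal/mol.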